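`CC(=O)/[CH:4]=[CH:6]/[CH:1]=[CH2:9].COC(=O)[CH:2]=[O:5]`

Two new bonds are needed on this job: C4-C2 forms and C9-O5 forms. Three drawn double bonds pay for them. C4-C6 drops to a single bond, C1-C9 drops to a single bond, and C2-O5 drops to a single bond. C6-C1 rises to a double bond, and all of this belongs to the same step.

The four carbons of that chain come from the diene `CC(=O)/[CH:4]=[CH:6]/[CH:1]=[CH2:9]`. Its two ends are C4 and C9. C9 is a plain methylene end with two hydrogens and no substituent. C4 carries one hydrogen and an acetyl group, joined through the carbonyl carbon of that group. The two inner carbons, C6 and C1, carry one hydrogen each and nothing else.

The other molecule is the aldehyde `COC(=O)[CH:2]=[O:5]`, the methyl ester of glyoxylic acid. Its aldehyde carbon, C2, carries one hydrogen and the ester group, and its aldehyde oxygen is O5. So the carbon bearing the ester group meets the carbon bearing the acetyl group, while the aldehyde oxygen goes to the unsubstituted end of the diene.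

The product is `COC(=O)[C@@H:2]1[C@@H:4](C(C)=O)[CH:6]=[CH:1][CH2:9][O:5]1`, a dihydropyran. Going round its ring of six atoms, one passes O5, C2, C4, C6, C1 and C9, and then returns to O5. The ester group stays on C2, right next to the ring oxygen. The acetyl group stays on C4, so the two carbonyl substituents end up on neighbouring ring carbons. C9 is now the ring methylene attached to O5. C2 and C4 each keep one hydrogen and are both drawn as stereocentres. No bond inside the acetyl group or the ester group changes as drawn.

36 reactions that we have computed ourselves make up a card of this reaction's class: each, as drawn, a hetero-Diels-Alder reaction of a diene with a heterodienophile, each with a path that joins its two ends; all of them are computed here along the path that takes the exo approach, and pair butadiene or a 1-substituted open-chain diene with an aliphatic aldehyde. A barrier counts from the separated molecules; all energies are electronic, at ωB97M-V/def2-TZVP//B3LYP-D3(BJ)/def2-SVP in the gas phase. From 21.1 kcal/mol to 30.8 kcal/mol run the middle eight tenths of the card's barriers; the median of all is 27.4 kcal/mol. Tried on its own members, each left out in turn, the median of the others misses the calculated barrier by 2.8 kcal/mol on the mean; 50% of these estimates lie within two kcal/mol. Left out in its turn, this reaction is given 27.5 kcal/mol. Calculated, the barrier is 18.4 kcal/mol. That lies under the lower end of the span of the card's middle eight tenths. The estimate came out 9.1 kcal/mol too high, a miss larger than the card's mean error of 2.8 kcal/mol. At the saddle point, for C4-C2 eight of ten of the card's reactions have 2.00 Å to 2.19 Å, the card estimates 2.08 Å, and the calculation gives 2.24 Å; for C9-O5 eight of ten of the card's reactions have 1.87 Å to 2.05 Å, the card estimates 1.99 Å, and the calculation gives 1.90 Å. Judged by how far the bond changes have come, the transition state is central.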